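`CC[C:6]#[N+:9][CH2-:3].O=C1OC[CH:8]=[CH:1]1>>CC[C:6]1=[N:9][CH2:3][C@H:8]2COC(=O)[C@@H:1]12`

`[CH:6]#[N+:9][CH2-:3].O=C1OC[CH:8]=[CH:1]1>>O=C1OC[C@H:8]2[CH2:3][N:9]=[CH:6][C@@H:1]12`

Taken from left to right as drawn, each of the two reactions is a 1,3-dipolar cycloaddition of a nitrile ylide to an alkene.

The two reactions differ at one position: C6 carries an ethyl group in the ethyl member and a hydrogen atom in the hydrogen member. On the left-hand side of each reaction stand two separate molecules. One is the nitrile ylide, a chain of C6, N9 and C3, with a positive formal charge on N9 and a negative formal charge on C3, the methylene end. The other is a five-membered unsaturated lactone whose ring double bond joins C1 and C8; C1 is attached to the carbonyl carbon, and C8 to the ring methylene group that carries the ring oxygen. On the right-hand side of each reaction stands one neutral bicyclic molecule. In both members C6-C1 forms, C3-C8 forms, and C1-C8 drops to a single bond. No pair of atoms bonded on the left-hand side is parted on the right-hand side. The new bonds close a five-membered ring of C6, N9, C3, C8 and C1, which has a double bond between C6 and N9 and shares C1-C8 with the lactone ring. On both sides of the ethyl member the ethyl group stands directly on C6, an atom whose bonds change; the hydrogen atom of the hydrogen member occupies that place.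

A reaction energy is, for both members, the difference between the separate, relaxed molecules of the two sides, left-hand side subtracted from right-hand side; gas phase and electronic energy are common to the four reaction energies; lower means further towards the negative; at 1.0 kcal/mol or less apart, two reaction energies are too close to call; the four numbers rest on the structures optimised at B3LYP-D3(BJ)/def2-SVP. At B3LYP-D3(BJ)/def2-SVP the reaction energy of the ethyl member is -70.6 kcal/mol and that of the hydrogen member -67.4 kcal/mol: a difference of 3.2 kcal/mol, and the ethyl member lies lower. The reaction energies at B3LYP-D3(BJ)/def2-TZVP are -64.8 kcal/mol (the ethyl member) and -62.6 kcal/mol (the hydrogen member); the two differ by 2.2 kcal/mol, with the ethyl member the lower. Subtracting the ethyl member's reaction energy from the hydrogen member's gives the energy of a formal exchange: the hydrogen member's reaction forwards, the ethyl member's backwards. From B3LYP-D3(BJ)/def2-SVP to B3LYP-D3(BJ)/def2-TZVP, +5.8 kcal/mol is the shift of the ethyl member's reaction energy and +4.8 kcal/mol that of the hydrogen member's; with its sign, the difference is +3.2 kcal/mol before and +2.2 kcal/mol after the change, 1.0 kcal/mol apart. For this class the count runs over 328 pairs, which draw on 315 reactions: the median sizes are 5.0 kcal/mol for the shift of a reaction energy and 0.5 kcal/mol for the change of a difference; in eight pairs out of ten the change stays at 1.1 kcal/mol or less; for the 225 pairs that can be ranked at B3LYP-D3(BJ)/def2-SVP, the ranking at B3LYP-D3(BJ)/def2-TZVP is the same in 195, reversed in none and too close to call in 30; this pair was itself counted for the class. On a further pair from this class, take the difference as it stands at B3LYP-D3(BJ)/def2-SVP and use that value at B3LYP-D3(BJ)/def2-TZVP: eight pairs out of ten stay within 1.1 kcal/mol; of the 225 ranked pairs the ranking survives in 195; single reaction energies are shifted at least twice as much, 5.0 kcal/mol against 0.5 kcal/mol in the median; the 1.1 kcal/mol reflects how the differences scatter, not how accurate either level is. The rule, applied to this pair, misses by 1.0 kcal/mol, within the 1.1 kcal/mol allowed; at B3LYP-D3(BJ)/def2-SVP as at B3LYP-D3(BJ)/def2-TZVP, the lower reaction energy belongs to the ethyl member.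

How often such an estimate holds was counted on some computed cases of the class; for further cases it may hold less often.

B3LYP-D3(BJ)/def2-TZVP puts the reaction energies too high: on the same geometries ωB97M-V/def2-TZVP gives -76.3 kcal/mol for the ethyl member and -73.3 kcal/mol for the hydrogen member.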